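Question: for `CCC[C:2]1=[C:1](C#N)[C:9](=[O:5])[C:4](=[O:8])[O:6]1` and `N#C[C:1]1=[C:2](c2cccnc2)[O:6][C:4](=[O:8])[C:9]1=[O:5]`, which differ in the group on C2, what does exchanging propyl for 3-pyridyl do to the loss of carbon monoxide from the ring?

Both reactions start from the same five-membered ring of O6, C2, C1, C9 and C4. In both, C1 carries the cyano group and is double-bonded to C2, C9 carries O5 as a carbonyl oxygen, C4 carries O8 in the same way, and O6 links C4 back to C2. Both are also drawn alike: `CCC[C:2]1=[C:1](C#N)[C:9](=[O:5])[C:4](=[O:8])[O:6]1>>CCC[C:2]([C:1](C#N)=[C:9]=[O:5])=[O:6].[C-:4]#[O+:8]` for the propyl member and `N#C[C:1]1=[C:2](c2cccnc2)[O:6][C:4](=[O:8])[C:9]1=[O:5]>>N#C[C:1]([C:2](c1cccnc1)=[O:6])=[C:9]=[O:5].[C-:4]#[O+:8]` for the 3-pyridyl member. O6-C4 and C4-C9 break in the same step, C4-O8 rises to a triple bond, and C4 leaves with O8 as carbon monoxide. What remains is an open chain: O6-C2 rises to a double bond, C1-C2 drops to a single bond and C9-C1 rises to a double bond, so C1, C9 and O5 form a ketene beside the ketone at C2.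

The one change is the group on C2: a chain of three carbons in one member, and in the other a six-membered ring with one nitrogen, bound through a ring carbon. C2 neither gains nor loses a bond as drawn. It is joined to O6, and O6 loses its bond to C4. The group therefore sits on an atom next to one that loses a bond.

Three things are open. How high is the barrier in each member? How far have the two breaking bonds come at each transition state? Where does each step end?

For the energies, energies are given in electronic energy at ωB97M-V/def2-TZVP//B3LYP-D3(BJ)/def2-SVP in the gas phase and a barrier is counted from the reactant at its lowest located minimum, unless something else is named. In the calculation, from the propyl member to the 3-pyridyl member the barrier in electronic energy above the reactant at its lowest located minimum at ωB97M-V/def2-TZVP//B3LYP-D3(BJ)/def2-SVP in the gas phase goes up by 1.5 kcal/mol, from 27.0 kcal/mol to 28.5 kcal/mol.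

Now the transition states. O6-C4 ends on O6, the atom joined to C2, and C4-C9 lies one atom further on. How far has each come, and what charge sits on O6, C4 and C9? For these quantities, the bond orders are of Wiberg's kind, in the IAO basis and the charges are IAO charges, at B3LYP-D3(BJ)/def2-SVP. On the position along the path, the transition state is late in both members. For the two bonds and the three atoms, the two members are about the same in the share of its change in bond order that O6-C4 has made, the share of its change in bond order that C4-C9 has made, the charge on O6, the charge on C4 and the charge on C9, all at the transition state.

Where each step ends is the next question, and here the products are the open chain and carbon monoxide, each relaxed on its own. The computed result is that the reaction energy in electronic energy between the separate, relaxed molecules of the two sides at ωB97M-V/def2-TZVP//B3LYP-D3(BJ)/def2-SVP in the gas phase for the 3-pyridyl member, 16.7 kcal/mol, is higher than that for the propyl member, 15.4 kcal/mol.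

Last come the barriers at the level of the geometries: the barrier in electronic energy above the reactant at its lowest located minimum at B3LYP-D3(BJ)/def2-SVP in the gas phase for the propyl member, 28.5 kcal/mol, is lower than that for the 3-pyridyl member, 31.8 kcal/mol.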